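I start with the drawing, `CO[C:6]1=[C:2](OC)[C@@H:4](OC(C)(C)C)[C:5]1=O`. The ring has four atoms. C5 carries the ketone oxygen and is bonded to both C4 and C6. C6 and C2 share the ring double bond, and each of them bears a methoxy group. C4 carries one hydrogen and the tert-butoxy group, and it is bonded to C2 and C5. That makes C4 the one ring carbon with a hydrogen on it.

Now I write down what has to change, using `CO[C:6]1=[C:2](OC)[C@@H:4](OC(C)(C)C)[C:5]1=O>>CO[C:6](/[C:2](OC)=[CH:4]\OC(C)(C)C)=[C:5]=O`. C5-C4 breaks, and the ring opens. C5-C6 rises to a double bond, while C5 keeps its oxygen. C2-C4 rises to a double bond. C6-C2 drops to a single bond. I am confident of that list.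

Where is the fork? The rival path changes those very bonds, as `CO[C:6]1=[C:2](OC)[C@H:4](OC(C)(C)C)[C:5]1=O>>CO[C:6](/[C:2](OC)=[CH:4]/OC(C)(C)C)=[C:5]=O` makes plain. The reactants drawn for the two paths are mirror images, but either enantiomer can take either path. The two paths therefore go by the name of the new alkene between C2 and C4. One ends in the E-alkene `COC(=C=O)/C(=C\OC(C)(C)C)OC`, the other in the Z-alkene `COC(=C=O)/C(=C/OC(C)(C)C)OC`.

I have three open questions. How far has the breaking bond stretched at each transition state? How high is each barrier above the reactant? What separates the two transition states?

I take the breaking bond now. For how far the bonds have come, bond orders are Wiberg bond orders in the IAO basis, at B3LYP-D3(BJ)/def2-SVP. The optimised structure on one path has C5-C4 at 2.22 Å at the E-alkene transition state. Its rival shows C5-C4 at 2.24 Å at the Z-alkene transition state.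

Next I need energies. Here energies are given in electronic energy at ωB97M-V/def2-TZVP//B3LYP-D3(BJ)/def2-SVP in the gas phase, unless something else is named, and a barrier is counted from the reactant at its lowest located minimum. I put both barriers on that common zero. In the calculation, going from the E-alkene path to the Z-alkene path lowers the barrier in electronic energy above the reactant at its lowest located minimum at ωB97M-V/def2-TZVP//B3LYP-D3(BJ)/def2-SVP in the gas phase by 9.4 kcal/mol, from 38.6 kcal/mol to 29.2 kcal/mol. That settles the second question for me. On the verdict, the Z-alkene path is favoured over the E-alkene path, of the paths computed.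

Now the third question. Does the breaking bond separate the two transition states? C5-C4 at the E-alkene transition state, 2.22 Å, and that bond at the Z-alkene transition state, 2.24 Å, are about the same.

Where do the transition states stand between reactant and product? The transition state is late in both paths.

I move on to the products of the two paths. The reaction energy in electronic energy between the separate, relaxed molecules of the two sides at ωB97M-V/def2-TZVP//B3LYP-D3(BJ)/def2-SVP in the gas phase on the E-alkene path, 15.8 kcal/mol, is lower than that on the Z-alkene path, 18.1 kcal/mol.

One more look at the barriers, this time from the method that produced the geometries. The barrier in electronic energy above the reactant at its lowest located minimum at B3LYP-D3(BJ)/def2-SVP in the gas phase on the E-alkene path, 33.8 kcal/mol, is higher than that on the Z-alkene path, 24.7 kcal/mol.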